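`COC(=O)C[N+:3](=[CH2:4])[O-:8].CO/[CH:5]=[CH:7]/C#N>>COC(=O)C[N:3]1[CH2:4][C@H:5](OC)[C@@H:7](C#N)[O:8]1`

`CC[N+:3](=[CH2:4])[O-:8].CO/[CH:5]=[CH:7]/C#N>>CC[N:3]1[CH2:4][C@@H:5](OC)[C@H:7](C#N)[O:8]1`

Each of the two reactions drawn here, read from left to right, is a 1,3-dipolar cycloaddition of a nitrone to an alkene.

Both reactions use the same alkene, with a methoxy group on C5 and a cyano group on C7, drawn trans across the C5-C7 double bond. The working part of the other partner is also the same: a nitrone unit with a methylene end, C4, double-bonded to a positively charged N3, and N3 carrying a negatively charged O8. The bond changes are shared as well. C4-C5 forms, O8-C7 forms, C4-N3 drops to a single bond and C5-C7 drops to a single bond. The one group that is changed sits on N3. In the (methoxycarbonyl)methyl member it is a methylene carrying a methyl ester; in the ethyl member it is a methylene carrying a plain methyl. N3 itself takes on no new bond, but it stands next to both C4 and O8, the two nitrone atoms that do. Each product is an isoxazolidine, a saturated five-membered ring running N3, C4, C5, C7, O8, with the methoxy group on C5, the cyano group on C7 and the member's own group on a now neutral N3.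

One set of geometries, from B3LYP-D3(BJ)/def2-SVP, serves both levels; a gap is called only where it is larger than 1.0 kcal/mol; for either member a barrier is the height above the separated molecules; the barriers are given in electronic energy, in the gas phase. Each member's transition state is the endo one; the exo paths are not compared here.

At B3LYP-D3(BJ)/def2-SVP the barrier is 7.6 kcal/mol for the (methoxycarbonyl)methyl member and 13.6 kcal/mol for the ethyl member; the (methoxycarbonyl)methyl member's is the lower by 6.0 kcal/mol.

The barriers at ωB97M-V/def2-TZVP are 15.0 kcal/mol for the (methoxycarbonyl)methyl member and 19.2 kcal/mol for the ethyl member, a gap of 4.2 kcal/mol with the (methoxycarbonyl)methyl member as the lower.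

With the change of level the (methoxycarbonyl)methyl member's barrier moves by +7.4 kcal/mol and the ethyl member's by +5.6 kcal/mol; with its sign, as the ethyl member's barrier less the (methoxycarbonyl)methyl member's, the gap reads +6.0 kcal/mol and then +4.2 kcal/mol: a move of 1.8 kcal/mol.

With 428 pairs of 543 reactions of this class counted, barriers move by 5.4 kcal/mol in the median, gaps by 0.6 kcal/mol, each taken without its sign; in eight of ten pairs the gap moves by 1.1 kcal/mol at most; the order that is called at B3LYP-D3(BJ)/def2-SVP, in 318 pairs, stands at ωB97M-V/def2-TZVP in 277, is turned round in 1 and is too close to call in 40; this pair is one of those counted.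

Turning to a further pair of the class, carry the gap over from B3LYP-D3(BJ)/def2-SVP to ωB97M-V/def2-TZVP unchanged and allow 1.1 kcal/mol, which covers eight cases of ten; a single barrier is another matter: its median move, 5.4 kcal/mol, is at least twice the gap's, 0.6 kcal/mol; these numbers leave aside how near either level comes to the truth.

This pair's gap moves by 1.8 kcal/mol, beyond the allowance of 1.1 kcal/mol; the order of the two holds, with the (methoxycarbonyl)methyl member the lower at B3LYP-D3(BJ)/def2-SVP as at ωB97M-V/def2-TZVP.

How often such an estimate holds was counted on some computed cases of the class; for further cases it may hold less often.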